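`CC(=O)O[C:8]1=[CH:9][CH2:3][N:2]=[N:6][C@@H:5]1C>>CC(=O)O/[C:8]([CH:9]=[CH2:3])=[CH:5]\C.[N:2]#[N:6]`

`CC(C)[C:8]1=[CH:9][CH2:3][N:2]=[N:6][C@@H:5]1C>>CC(C)/[C:8]([CH:9]=[CH2:3])=[CH:5]\C.[N:2]#[N:6]`

The two reactions drawn here belong to one class: read from left to right, each is a retro-Diels-Alder loss of dinitrogen from a 3,6-dihydropyridazine to a diene.

The single change between the two structures stands on C8: the acetoxy member carries an acetoxy group there, bonded through oxygen, and the isopropyl member carries an isopropyl group, bonded through its central carbon. Each reactant is a six-membered ring of C8, C9, C3, N2, N6 and C5, with a carbon-carbon double bond between C8 and C9 and a nitrogen-nitrogen double bond between N2 and N6. C3 is a methylene carbon, and C5 is a stereocentre that bears a hydrogen and a methyl group. In both reactions two bonds break, C3-N2 and C5-N6, and no bond forms between atoms that were unbonded. C3-C9 rises to a double bond, C8-C5 rises to a double bond, and C9-C8 drops to a single bond. N6-N2 rises to a triple bond. The changed group sits on C8, which is bonded directly to C5, one of the two carbons whose bond to nitrogen breaks. The products of each reaction are dinitrogen and an open-chain diene, with C3 as its terminal methylene and the changed group on the inner carbon C8.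

Every barrier below is an electronic energy at B3LYP-D3(BJ)/def2-SVP; each structure is the one optimised in the gas phase, with the solvent model added by a single-point calculation; both members' barriers are counted from the reactant at its lowest located minimum; two barriers that lie 1.0 kcal/mol or less apart count as too close to call.

The acetoxy member's barrier stands at 8.4 kcal/mol and the isopropyl member's at 9.5 kcal/mol in the gas phase, a gap of 1.1 kcal/mol with the acetoxy member as the lower.

In a conductor-like polarizable continuum model of acetonitrile the barrier is 9.8 kcal/mol for the acetoxy member and 11.5 kcal/mol for the isopropyl member: the acetoxy member has the lower barrier, by 1.7 kcal/mol.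

Between the gas phase and the conductor-like model of acetonitrile the two barriers move by +1.4 kcal/mol (the acetoxy member) and +2.0 kcal/mol (the isopropyl member); taken as the isopropyl member's barrier less the acetoxy member's, the gap is +1.1 kcal/mol in the gas phase and +1.7 kcal/mol in the conductor-like model of acetonitrile, a move of 0.6 kcal/mol.

Among 315 counted pairs that 253 reactions of the class form, a gap moves by 0.4 kcal/mol in the median where a barrier moves by 1.9 kcal/mol (sizes alone), and by 0.8 kcal/mol or less in eight pairs of ten; counted over the 144 pairs whose gap is called in the gas phase: the same order in the conductor-like model of acetonitrile in 124, the other order in 1, too close to call in 19; this pair is among those counted.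

For a further pair of this class, take the gap in the gas phase as the estimate of the gap in the conductor-like model of acetonitrile, usually to within 0.8 kcal/mol; the barriers themselves move at least twice as far: 1.9 kcal/mol in the median against 0.4 kcal/mol; none of these numbers says how accurate the continuum model is.

Here the gap moves by 0.6 kcal/mol, which is within the allowance of 0.8 kcal/mol; and the order stands: the lower barrier is the acetoxy member's in the gas phase and in the conductor-like model of acetonitrile.

How often such an estimate holds was counted on some computed cases of the class; for further cases it may hold less often.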